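`CC(=O)[C:3]#[N+:9][O-:2].C[C:7]1=[CH:8]C1`

C3-C7 and O2-C8 are the two new bonds to make, while C3-N9 drops from a triple bond to a double bond and C7-C8 drops to a single bond. The whole change is written `CC(=O)[C:3]#[N+:9][O-:2].C[C:7]1=[CH:8]C1>>CC(=O)[C:3]1=[N:9][O:2][C@@H:8]2C[C@:7]12C`.

One reagent, `CC(=O)[C:3]#[N+:9][O-:2]`, is a nitrile oxide with an acetyl group on its carbon end. Along its chain, C3 bears the acetyl group, N9 stands between C3 and O2 with a formal positive charge, and O2 closes the chain with a formal negative charge. The other reagent, `C[C:7]1=[CH:8]C1`, is a cyclopropene: a three-membered ring of carbons with one double bond in it. Its two alkene carbons differ. C7 carries a methyl group and no hydrogen, and C8 carries one hydrogen and no other group. The third ring atom is a methylene carbon bonded to both. With labels on the reacting atoms, the two reagents are `CC(=O)[C:3]#[N+:9][O-:2]` and `C[C:7]1=[CH:8]C1`.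

The product, `CC(=O)[C:3]1=[N:9][O:2][C@@H:8]2C[C@:7]12C`, holds two rings that share one edge. One is a new five-membered ring, and the other is the three-membered ring carried over from the cyclopropene. The new ring runs C3, N9, O2, C8, C7 and back to C3. The acetyl group stays on C3, outside the ring. The methyl group stays on C7, which is now a quaternary carbon bonded to C3, C8, the methylene carbon and the methyl carbon. C8 keeps its hydrogen and now bears O2. The methylene carbon still bridges C7 and C8. N9 and O2 remain neighbours in the new ring. Every atom of the two reagents ends up in this one product.

A card of this reaction's class is counted over 54 reactions that we have computed ourselves, each with a path that joins its two ends; each is, as drawn, a 1,3-dipolar cycloaddition of a nitrile oxide to an alkene; all of them pair a nitrile oxide with a cyclopropene. The level is ωB97M-V/def2-TZVP//B3LYP-D3(BJ)/def2-SVP in the gas phase, the energies are electronic, and a barrier counts from the separated molecules. The card's barriers have a median of 9.7 kcal/mol; eight of ten lie between 8.6 kcal/mol and 12.7 kcal/mol. The card's test on itself: each member is left out in turn and given the median of the others; the mean absolute error is 1.4 kcal/mol, and 70% of the estimates lie within two kcal/mol. Made without this reaction, the estimate is 9.7 kcal/mol. The barrier from the calculation itself is 10.1 kcal/mol. Among the card's barriers this one lies inside the span that holds eight of ten. At 0.4 kcal/mol too low, the estimate's miss is smaller than the card's mean error of 1.4 kcal/mol. At the saddle point, C3-C7: between 2.26 Å and 2.31 Å in eight of ten of the card's reactions, 2.28 Å by the card's estimate, 2.32 Å in the calculation; O2-C8: between 2.35 Å and 2.52 Å in eight of ten of the card's reactions, 2.43 Å by the card's estimate, 2.47 Å in the calculation. As judged by how far its bonds have changed, the saddle point is early.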